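Bonds to make and break in `CC(C)(c1ccc(Cl)cc1)[C:8]#[CH:4].Cl[B:2](Cl)[Cl:6]>>CC(C)(c1ccc(Cl)cc1)/[C:8](=[CH:4]/[Cl:6])[B:2](Cl)Cl`: C8-B2 and C4-Cl6 form, B2-Cl6 breaks. As drawn, from left to right, this step is a haloboration of an alkyne, boron and the halogen adding to one side over four centres.

Note to self on the partners. The alkyne `[CH:4]#[C:8]C(C)(C)c1ccc(Cl)cc1` is terminal: C4, the outer alkyne carbon, carries the one hydrogen, and C8, the inner one, carries a carbon with two methyl groups and a para-chlorophenyl ring on it. The other molecule, `Cl[B:2](Cl)[Cl:6]`, is boron trichloride: B2 has three bonds, all to chlorine, and Cl6 is one of those three chlorines.

Now the right-hand side, `CC(C)(/[C:8](=[CH:4]/[Cl:6])[B:2](Cl)Cl)c1ccc(Cl)cc1`. C8 holds B2, the carbon with the methyl groups and the aryl ring, and a double bond to C4. C4 holds Cl6 and its hydrogen. Cl6 passes from B2 to C4. B2 has two chlorines left and takes C8 as its third partner, so the boron is three-coordinate on both sides of the arrow. The C8-C4 link is drawn triple on the left and double on the right. Boron ends up on the inner carbon of the old alkyne, chlorine on the outer one. All atoms are drawn neutral on both sides. Across the new double bond, B2 and Cl6 are drawn cis.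

One level serves throughout, B3LYP-D3(BJ)/def2-SVP, and the energies are electronic; a barrier is counted from the separated molecules; no structure was relaxed in a solvent model: each such model acts on the gas-phase geometries as they are. For this step a barrier of 12.4 kcal/mol in the gas phase stands beside one of 11.0 kcal/mol in a conductor-like polarizable continuum model of toluene; the shift with the change of medium is -1.4 kcal/mol. In the class as counted, 87 steps, the barrier shifts by a median of -1.9 kcal/mol, in eight of ten steps by -3.0 kcal/mol to -0.9 kcal/mol; this step belongs to those counted and lies within that span. When a further step of the class is taken up, the class's rule gives that step's barrier in the conductor-like model of toluene as the one in the gas phase less 1.9 kcal/mol, in most cases within 1.1 kcal/mol (so far does the span reach from its median); what the margin covers is the shift's spread among the counted steps, not a model's error; at 1.1 kcal/mol the margin is over half of the median's 1.9 kcal/mol: the rule says which way the barrier shifts rather than how far. Worked through for this step, 12.4 kcal/mol less 1.9 kcal/mol equals 10.5 kcal/mol; the calculation in the conductor-like model of toluene gives 11.0 kcal/mol; the gap, 0.5 kcal/mol, lies inside the margin; had nothing been taken off, 1.4 kcal/mol would lie between the two.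

How often such an estimate holds was counted on some computed cases of the class; for further cases it may hold less often.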